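The question: what does this step do to its atoms, and what margin belongs on a further step of its class? The step as drawn is `C[C@@H:3]1[CH:6]=[C:9](C(=O)C(F)(F)F)[CH2:5][N:1]=[N:8]1>>C/[CH:3]=[CH:6]/[C:9](C(=O)C(F)(F)F)=[CH2:5].[N:1]#[N:8]`; a methyl group and one hydrogen sit on C3, two hydrogens sit on C5, one hydrogen sits on C6, and a trifluoroacetyl group sits on C9, the neighbour of both C5 and C6. As drawn, from left to right, this step is a retro-Diels-Alder loss of dinitrogen from a 3,6-dihydropyridazine to a diene.

The reactant `C[C@@H:3]1[CH:6]=[C:9](C(=O)C(F)(F)F)[CH2:5][N:1]=[N:8]1` is a six-membered ring with two neighbouring nitrogen atoms. It has a double bond between N1 and N8, a second one between C6 and C9, and a stereocentre at C3. The product side holds two molecules: the open-chain diene `[CH2:5]=[C:9](/[CH:6]=[CH:3]/C)C(=O)C(F)(F)F` and dinitrogen `[N:1]#[N:8]`. Two bonds are gone, C3-N8 and C5-N1. No bond joins two atoms that were apart in the reactant. N1-N8 rises to a triple bond. C3-C6 rises to a double bond, C9-C5 rises to a double bond, and C6-C9 drops to a single bond. The stereocentre at C3 is gone in the diene, where C3-C6 is drawn trans, with the methyl group and C9 on opposite sides. C5 becomes the methylene end of the diene.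

Reaction energies are differences between the separate, relaxed molecules of the two sides; the two levels differ in how the energy is computed, not in the structures: the geometries are those of B3LYP-D3(BJ)/def2-SVP; all energies are electronic energies in the gas phase. For this step the calculation gives a reaction energy of -32.5 kcal/mol at M06-2X/def2-TZVP and of -31.9 kcal/mol at ωB97M-V/def2-TZVP: a shift of +0.6 kcal/mol. Among the 345 steps counted for this class, the shift has its median at +1.1 kcal/mol; +0.6 kcal/mol to +1.8 kcal/mol holds eight of ten; among those counted, this step lies at the lower end of that span. With a further step of this class in hand, the reaction energy at ωB97M-V/def2-TZVP is estimated as the one at M06-2X/def2-TZVP plus 1.1 kcal/mol, with a margin of 0.7 kcal/mol, as far as that span reaches from the median; it is the shift's spread that the margin measures: how near either level comes to the true value is another matter. Applied to this step, the rule turns -32.5 kcal/mol into -31.4 kcal/mol (plus 1.1 kcal/mol); the calculation at ωB97M-V/def2-TZVP has -31.9 kcal/mol; the difference, 0.5 kcal/mol, is inside the margin.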